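Notes on this one. The forecaster had the structures, the bonds that change, the level and the medium in front of it, and it saw no number from the calculation. The drawn reaction is `C[N:5]=[N+:4]=[N-:8].C[C:3]#[C:7]c1ccccc1Cl>>C[n:5]1[n:4][n:8][c:3](C)[c:7]1-c1ccccc1Cl`.

The step drawn here, read from left to right, is a 1,3-dipolar cycloaddition of an azide to an alkyne.

To keep the names straight, partner A is `C[N:5]=[N+:4]=[N-:8]`, which bears N4, N5 and N8, and partner B is `C[C:3]#[C:7]c1ccccc1Cl`, which bears C3 and C7. N5 carries the methyl group, N8 is the terminal nitrogen, and N4 sits between them. C7 carries the chlorophenyl ring, with the chlorine ortho to the triple bond, and C3 carries a methyl group. Two bonds must form, N5-C7 and N8-C3, so a five-membered ring closes.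

Now the forecaster's line of thought, from the structures alone. The forecaster reasoned that the alkyne lacked a strong withdrawing group to lower its acceptor orbital, so neither frontier interaction should be strong. It thought the internal substitution and the aryl side should push the barrier above the simplest terminal-alkyne case. For the two forming bonds, the forecaster mistook N8 for the more nucleophilic end, which in an azide is the substituted nitrogen, here N5, and judged C3 to be the more open carbon. It expected N8-C3 to be slightly shorter than N5-C7, with both still stretched. The forecaster concluded from the expected barrier and the stretched bonds that the transition state should be central, neither early nor late.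

Now the calculation, with its conventions: unless something else is named, an energy here is an electronic energy at ωB97M-V/def2-TZVP on geometries from B3LYP-D3(BJ)/def2-SVP in the gas phase and a barrier is counted from the complex of the two partners. The path has a single stage. Over that path the calculation gives a -68.1 kcal/mol reaction energy at ωB97M-V/def2-TZVP//B3LYP-D3(BJ)/def2-SVP in the gas phase, in electronic energy, between the minima at the two ends of the path.

How high is the step, and where does the energy go? Start with what it costs to bend the two partners: the electronic distortion energy of partner A at B3LYP-D3(BJ)/def2-SVP in the gas phase, 19.4 kcal/mol, is larger than that of partner B, 10.0 kcal/mol. Against that cost stands an electronic interaction energy of -15.7 kcal/mol between the two distorted partners at the transition state at B3LYP-D3(BJ)/def2-SVP in the gas phase. The 19.4 kcal/mol of electronic energy to distort partner A, the 10.0 kcal/mol of electronic energy to distort partner B and the electronic interaction energy of -15.7 kcal/mol between them add up to the barrier of 13.7 kcal/mol in electronic energy above the separated molecules at B3LYP-D3(BJ)/def2-SVP in the gas phase. For the full step, the calculation gives a 25.3 kcal/mol barrier at ωB97M-V/def2-TZVP//B3LYP-D3(BJ)/def2-SVP in the gas phase, in electronic energy, above the complex of the two partners. The blind forecast of 27.5 kcal/mol for the barrier in electronic energy above the complex of the two partners at ωB97M-V/def2-TZVP//B3LYP-D3(BJ)/def2-SVP in the gas phase lies 2.2 kcal/mol over the calculated value.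

Next, the saddle point itself. The optimised structure has N5-C7 measuring 2.24 Å at the transition state. The forecast of 2.30 Å for N5-C7 is 0.06 Å longer than the calculated value and counts as a hit. The other forming bond comes out with N8-C3 measuring 2.12 Å. The forecast of 2.20 Å for N8-C3 is 0.08 Å longer than the calculated value and counts as a hit. Side by side, N5-C7 at the transition state, 2.24 Å, is longer than N8-C3, 2.12 Å. The closed ring has N5-C7 measuring 1.37 Å at the product end of the path and N8-C3 measuring 1.36 Å.

Now the bond orders, with a note on what they mean: the bond orders are of Wiberg's kind, in the IAO basis and the charges are IAO charges, at B3LYP-D3(BJ)/def2-SVP. The saddle point has an N5-C7 bond order of 0.24 at the transition state and an N8-C3 bond order of 0.32. The bonds already present in the partners show an N5-N4 bond order of 1.48, an N4-N8 bond order of 2.08 and a C7-C3 bond order of 2.42. N5-C7 stands at 20% of its change in bond order, and N8-C3 stands at 24% of its change in bond order. On average the two forming bonds stand at 22% of their change in bond order, with a synchronicity of 0.90 at the transition state. As to where the saddle point sits on the path, the blind forecast that the transition state would be central does not hold: the saddle point is early.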